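`C[C:3](=O)[CH:8]1[N:6]=[C:4]1C`

C3-C4 to make, C8-C3 to break: take those two labels to this step as drawn, `C[C:3](=O)[CH:8]1[N:6]=[C:4]1C>>C[C:3](=O)[C:4]1(C)[N:6]=[CH:8]1`. By its class are meant the steps of two public data sets, computed anew, that share its pattern of bonds formed, broken and changed in order between the same elements. What are you looking at on the left? A three-membered ring of C8, N6 and C4, with one double bond in it, C4-N6, and single bonds for the other two sides. What sits on that ring? C8 carries one hydrogen and an acetyl group, and the carbonyl carbon of that acetyl group is C3, the atom outside the ring that you have to follow. C4 carries a methyl group. N6 carries nothing beyond its two ring bonds. And C3 itself? It bears a methyl group and a carbonyl oxygen, and its remaining bond goes to C8. Neither side of the reaction shows a formal charge. Now read the change off the labels. C8-C3 breaks, and C3-C4 forms: the acetyl group ends on C4, the ring neighbour of C8. C8-N6 rises to a double bond. C4-N6 drops to a single bond. Which atoms stay out of it? The carbonyl oxygen, both methyl groups and the hydrogen on C8 stand on the same atoms on both sides as drawn. What is new in the product, `C[C:3](=O)[C:4]1(C)[CH:8]=[N:6]1`? C4 now bears the methyl group and the acetyl group both, and C8 bears its hydrogen alone, in a ring of the same three atoms. Electronic energies in the gas phase, barriers from the minimum at the reactant end of the path; both levels on geometries from B3LYP-D3(BJ)/def2-SVP. This step's barrier is 69.9 kcal/mol at M06-2X/def2-TZVP and 69.0 kcal/mol at ωB97M-V/def2-TZVP: it moves by -0.9 kcal/mol. In its class, 135 steps computed alike, the same change comes to +0.7 kcal/mol in the median and to between -1.7 kcal/mol and +2.5 kcal/mol in eight of ten: this step lies inside that span. In eight of ten or more of these steps the class's median, added to the barrier at M06-2X/def2-TZVP, gave the barrier at ωB97M-V/def2-TZVP to within 2.4 kcal/mol: on a next step of the class computed alike allow for that much. For this step too the sum came within the allowance: 70.6 kcal/mol, 1.6 kcal/mol from its barrier at ωB97M-V/def2-TZVP; with nothing added the two barriers lie 0.9 kcal/mol apart; this step is one of the 135 steps counted.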